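Begin with me at the reactant end of the path, before any bond has started to change. The step as drawn is `C/C(c1ccco1)=[C:9]1/[CH2:6][C:3](=O)[O:1]1>>CC(c1ccco1)=[C:9]=[CH2:6].O=[C:3]=[O:1]`. The step drawn here, read from left to right, is a loss of carbon dioxide from a 4-alkylidene beta-lactone to an allene.

What do you have in front of you? Look at the reactant, `C/C(c1ccco1)=[C:9]1/[CH2:6][C:3](=O)[O:1]1`, and find its ring of four atoms: O1, C3, C6 and C9, in that order, with C9 joined back to O1. Which atom carries what? C3 is the carbonyl carbon of the lactone: it holds a doubly bonded oxygen outside the ring and is joined to O1 on one side and to C6 on the other. C6 is a methylene group, with two hydrogens beside its two ring neighbours. O1 is the ring oxygen and carries no group at all. C9 carries the alkylidene part: a double bond outside the ring to a carbon that bears a methyl group and a furan ring, attached through the furan carbon next to the furan oxygen. So the methyl group and the furan stand one atom away from C9, and neither sits on a ring atom itself.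

Which bonds have to go? Compare the ring with the two products. C6 ends up in the allene `[CH2:6]=[C:9]=C(C)c1ccco1`, and C3 ends up in carbon dioxide, `O=[C:3]=[O:1]`. The ring must therefore come apart across two opposite sides. C6-C3 breaks. O1-C9 breaks. Does any atom gain a new neighbour? No: the drawing shows no bond forming between atoms that were not already joined. What becomes of the two ring bonds that remain? C6-C9 rises to a double bond, and C9 then stands between two double bonds, one to C6 and one to the carbon with the methyl group and the furan. C3-O1 rises to a double bond, and C3, with its carbonyl oxygen and O1, leaves as carbon dioxide. The methyl group, the furan ring and the two hydrogens on C6 stay where they are drawn from one end of the path to the other.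

A bond's progress is the share made of its change in Wiberg bond order from end to end of the path; the energies, electronic, in the gas phase, at B3LYP-D3(BJ)/def2-SVP, count from the minimum at the reactant end of the path. The barrier comes to 49.5 kcal/mol, the reaction energy to -0.2 kcal/mol. At the saddle point C6-C3 measures 1.80 Å (bond order 0.54) and O1-C9 measures 2.16 Å (bond order 0.19). On the mean the two breaking bonds have come 62% of their way at the saddle point; the 60 steps of its class computed alike show a median of 61%, eight of ten between 60% and 63%: this step lies at the upper edge of that span, within a point of its end. Of these steps the half with a reaction energy of -3.3 kcal/mol or under has its saddle points at a median of 62%, the other half at 61%: within a point of each other: in this class the two halves do not part; this step is of the less downhill half. Three classes computed alike, in the order of their median reaction energies, each with that median and with the median of how far the bonds have come at its saddle points: 61 steps of the kind a 1,3-dipolar cycloaddition of a nitrile sulfide to a nitrile: -51.8 kcal/mol, 19%; 210 steps of the kind an electrocyclic ring opening of a cyclobutene: -9.5 kcal/mol, 45%; this step's own class, 60 steps: -3.3 kcal/mol, 61%. In 0 of every 100 steps of this step's class the bond that stands in C6-C3's place is further along at the saddle point than the one in O1-C9's, in 97 the other way round; in 3 the two are level or no call can be made; in this step O1-C9 is the further along. A next step of this step's class has 2 points to allow for around the class's median: eight of ten or more of its steps keep within that.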